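`CC(C)(C)c1cccc(-[c:5]2[n:9][s:4][c:1](=O)[o:7]2)c1>>CC(C)(C)c1cccc([C:5]#[N+:9][S-:4])c1.O=[C:1]=[O:7]`

`CC(=O)c1cccc(-[c:5]2[n:9][s:4][c:1](=O)[o:7]2)c1>>CC(=O)c1cccc([C:5]#[N+:9][S-:4])c1.O=[C:1]=[O:7]`

As drawn, from left to right, either reaction is a loss of carbon dioxide from a 1,3,4-oxathiazol-2-one to a nitrile sulfide.

Both reactions start from the same core: a benzene ring carrying a five-membered heterocycle through a single carbon-carbon bond. Walk round the heterocycle from the carbon attached to the benzene ring and you meet C5, N9, S4, C1 and O7, and O7 closes back onto C5. C1 also carries a carbonyl oxygen outside the ring.

In the tert-butyl member and the acetyl member alike, two bonds break: C5-O7 and S4-C1. That frees C1 with both its oxygens, and C1-O7 rises to a double bond, giving carbon dioxide as one product. The other product keeps the benzene ring, now carrying a straight chain of C5, N9 and S4. C5-N9 is drawn there as a triple bond, with a formal positive charge on N9 and a formal negative charge on S4.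

The one change between the members is the group on the benzene ring. The tert-butyl member has a carbon bearing three methyl groups at that position, and the acetyl member has a carbonyl carbon bearing one methyl group. Either group stands meta to the ring carbon that holds C5, with one ring carbon between the two. It sits neither on an atom that gains or loses a bond nor next to one, and it comes through the reaction as drawn untouched.

Which barrier is the lower is said only for gaps over 1.0 kcal/mol; the barriers are told at B3LYP-D3(BJ)/def2-SVP, in the gas phase, all of them; the zero of both barriers is the reactant at its lowest located minimum; both kinds of energy rest on the geometries computed at B3LYP-D3(BJ)/def2-SVP, and the harmonic frequencies are computed there too; to get the zero-point-corrected energy, the harmonic vibrations' zero-point energy is added to the electronic energy.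

The tert-butyl member comes to a barrier of 33.3 kcal/mol in electronic energy, the acetyl member to one of 34.7 kcal/mol; between the two lies a gap of 1.4 kcal/mol, the tert-butyl member being the lower.

In the zero-point-corrected energy one finds a barrier of 31.2 kcal/mol for the tert-butyl member and of 32.6 kcal/mol for the acetyl member; between the two lies a gap of 1.4 kcal/mol, the tert-butyl member being the lower.

The barriers move by -2.1 kcal/mol for the tert-butyl member and by -2.1 kcal/mol for the acetyl member between electronic energy and the zero-point-corrected energy; the gap, the acetyl member's barrier less the tert-butyl member's, stays at +1.4 kcal/mol: no move, to the tenth.

With 189 pairs of 157 reactions of this class counted, a single barrier moves by a median of 2.1 kcal/mol, the gap of a pair by a median of 0.1 kcal/mol, signs left aside; eight of ten gaps keep within 0.1 kcal/mol; 73 of the pairs have a gap that is called in electronic energy: in the zero-point-corrected energy the order is kept in 69 of these, turned round in none and too close to call in 4; this pair is among those counted.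

Should a further pair of this class come up, what the gap is in electronic energy serves as the estimate in the zero-point-corrected energy, and 0.1 kcal/mol is what eight of ten keep within; against a gap's 0.1 kcal/mol, a barrier's own median move is 2.1 kcal/mol: twice as much or more; these numbers are on the change of the kind of energy alone, not on how true the harmonic treatment is.

For this pair the gap's move is 0.0 kcal/mol: within the 0.1 kcal/mol of eight in ten; and the order stands: the lower barrier is the tert-butyl member's in electronic energy and in the zero-point-corrected energy.

How often such an estimate holds was counted on some computed cases of the class; for further cases it may hold less often.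

B3LYP-D3(BJ)/def2-SVP puts the electronic barriers too low: on the same geometries ωB97M-V/def2-TZVP gives 40.8 kcal/mol for the tert-butyl member and 42.3 kcal/mol for the acetyl member.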